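What could the forecaster see, and what not? It saw the drawn structures, the list of bonds that change, the level and the medium. It saw no energy, no length and no bond order.

The structures themselves say this. The reactant `CC[C:8](=[O:6])[CH:9](O)[OH:4]` carries a ketone carbon C8 next to a carbon C9 that bears two hydroxyl groups and the hydrogen H9. In the product `CC[CH:8]([OH:6])[C:9](O)=[O:4]` the former H9 stands on C8, and the former H4 stands on O6. Two hydrogens change places: C9-H9 breaks and C8-H9 forms, O4-H4 breaks and O6-H4 forms. As drawn, C9-O4 rises to a double bond and C8-O6 drops to a single bond.

The forecaster reasoned that both hydrogens would move in a single act, H9 as a hydride toward C8 and H4 as a proton toward O6. It reasoned that no outside acid, base or solvent molecule would be there to relay the proton. The forecaster pictured a cramped cyclic route for the proton and a short, stiff route for the hydride across the neighbouring carbons, so the barrier was expected to be high. The forecaster judged the hydroxy acid to be the more stable side, so the transition state should not come late. It therefore expected a central transition state, with the proton close to midway between the two oxygens and somewhat closer to O4 than to O6.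

What has to be known first is where the atoms stand at the saddle point. In the optimised structure the reacting atoms form a ring of six atoms, and the vibration that carries the system across has a single imaginary frequency of 864i cm-1. Where was the proton at the start? The reactant minimum has an O4-H4 distance of 0.98 Å at the reactant end of the path. At the top, the calculation finds an O4-H4 distance of 1.59 Å at the transition state. On this breaking bond, the forecast of 1.18 Å for O4-H4 is 0.41 Å shorter than the calculated value. How close has H4 come to its new oxygen? The saddle point shows an O6-H4 distance of 1.05 Å, against an O6-H4 distance of 0.97 Å at the product end of the path. The blind forecast of 1.27 Å for O6-H4 at the transition state is 0.22 Å longer than the calculated value.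

And the other hydrogen? The same structure has a C9-H9 distance of 1.29 Å and a C8-H9 distance of 1.67 Å.

Lengths alone do not tell how much of each bond is there, and for that a measure is needed: charges are IAO charges and bond orders are Wiberg bond orders in the IAO basis, at B3LYP-D3(BJ)/def2-SVP. For the proton pair, O4-H4 has made 79% of its change in bond order at the transition state, and O6-H4 has made 76% of its change in bond order. For the pair around H9, C9-H9 has made 40% of its change in bond order, while C8-H9 has made 27% of its change in bond order. The sequence on the way is also settled by the computation: along the path O4-H4 and O6-H4 change together, and along the path C9-H9 lags behind O4-H4. Does the path pause anywhere? In the calculation the path runs in one stage, with a synchronicity of 0.74 at the transition state. Where on the way from reactant to product does the saddle point stand? Here the average counts: on average the four forming and breaking bonds stand at 56% of their change in bond order at the transition state. As to its position, the blind forecast that the transition state would be central holds: this is a central transition state.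

How does H9 look in terms of charge? The computed values are H9 with a charge of 0.11 e at the reactant end of the path and H9 with a charge of 0.07 e at the transition state.

What remains is the height, and an energy needs its convention: the level is ωB97M-V/def2-TZVP//B3LYP-D3(BJ)/def2-SVP in the gas phase and the energies are given in electronic energy, unless something else is named; a barrier is counted from the minimum at the reactant end of the path. Between the two ends the computation yields a reaction energy of -14.3 kcal/mol in electronic energy between the minima at the two ends of the path at ωB97M-V/def2-TZVP//B3LYP-D3(BJ)/def2-SVP in the gas phase. How much does the answer depend on the functional? With the geometries fixed, one finds a barrier in electronic energy above the minimum at the reactant end of the path at B3LYP-D3(BJ)/def2-SVP in the gas phase that comes to 39.8 kcal/mol. A second functional gives a barrier in electronic energy above the minimum at the reactant end of the path at M06-2X/def2-TZVP//B3LYP-D3(BJ)/def2-SVP in the gas phase that comes to 43.7 kcal/mol. The value to be judged is a barrier in electronic energy above the minimum at the reactant end of the path at ωB97M-V/def2-TZVP//B3LYP-D3(BJ)/def2-SVP in the gas phase that comes to 42.2 kcal/mol. The blind forecast of 38.0 kcal/mol for the barrier in electronic energy above the minimum at the reactant end of the path at ωB97M-V/def2-TZVP//B3LYP-D3(BJ)/def2-SVP in the gas phase lies 4.2 kcal/mol under the calculated value.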